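Let us put two drawings on the board and take our time with them: `C[CH:1]([CH:10]=O)[CH2:11][CH2:7]O>>C[CH:1]=[CH2:11].O=[CH:10][CH2:7]O` is the first reaction, and `CCC[O:6][CH2:2][CH3:8]>>CCC[O+:6]=[CH-:2].[CH4:8]` is the second reaction. Each has one molecule on the left and two on the right, and we walk through them one at a time.

Take the left-hand molecule of the first reaction, `C[CH:1]([CH:10]=O)[CH2:11][CH2:7]O`, and read it from one end. It is a chain of four carbons with a methyl branch, and it carries two oxygen groups. At one end sits C10, an aldehyde carbon with its hydrogen and its carbon-oxygen double bond. At the other end sits C7, a methylene carbon that bears a hydroxyl group. Between them stand C1, which carries the methyl branch and one hydrogen, and C11, a plain methylene. The molecule is a hydroxyaldehyde: the aldehyde carbon and the carbon with the hydroxyl group are kept apart by two carbons.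

Now the right-hand side. One product is propene, `[CH2:11]=[CH:1]C`, built from C1, C11 and the methyl branch. The other product is `O=[CH:10][CH2:7]O`, a two-carbon molecule built from C10 and C7, with the aldehyde and the hydroxyl group now on neighbouring carbons. Four bonds change to get there, all of them among the four labelled carbons. C7-C10 forms: the two ends of the chain are joined. C1-C10 breaks, and the aldehyde carbon parts from the branch point. C7-C11 breaks, and the hydroxyl-bearing carbon parts from the methylene. C1-C11 rises to a double bond, and the alkene is what remains of the middle of the chain. Read as a whole, C10 has changed partners, from C1 to C7, in the same step that cuts the chain in two. At the saddle point the reacting atoms form a ring of four atoms, running C1, C10, C7, C11. Every hydrogen stays on the carbon that carries it at the start, and the carbon-oxygen bonds look the same on both sides of the arrow.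

The level is ωB97M-V/def2-TZVP on geometries from B3LYP-D3(BJ)/def2-SVP in the gas phase throughout; each barrier is counted from the minimum at the reactant end of the path. A frequency calculation at B3LYP-D3(BJ)/def2-SVP gives the zero-point and thermal terms; the temperature is 298.15 K. For the first reaction, in kcal/mol: 91.8 in electronic energy, 89.0 with zero-point energy, 89.0 as an enthalpy, 89.3 as a free energy (harmonic, 1 atm), 89.1 as a free energy (low modes after Grimme, 1 M).

The left-hand molecule of the second reaction, `CCC[O:6][CH2:2][CH3:8]`, has one oxygen, O6, and that oxygen joins two chains. On one side stands a propyl group, which stays as it is from left to right. On the other side stands an ethyl group, whose methylene carbon is C2 and whose methyl carbon is C8. The molecule is an ether of five carbons. C2 carries two hydrogens, and one of them is named H2. The right-hand side holds methane, `[CH4:8]`, and a propyl fragment, `[CH-:2]=[O+:6]CCC`, that keeps O6 and C2. Methane is made of C8 and H2. In the fragment C2 has a single hydrogen and a single heavy neighbour, O6, and the drawing puts a formal plus charge on O6 and a formal minus charge on C2.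

Again four bonds change. C8-H2 forms, and methane is complete. C2-H2 breaks and C2-C8 breaks, and both of these sit on C2. O6-C2 rises to a double bond, the one that the fragment shows with its two formal charges. Put in a line, C8 leaves C2 and takes H2 with it, in the same step, and C2 is left with O6. At the saddle point three of the four named atoms form a ring, C2, H2 and C8, and O6-C2 lies outside it. The propyl group and the other hydrogen on C2 come through as drawn.

For the second reaction, in kcal/mol: 87.2 in electronic energy, 82.0 with zero-point energy, 82.5 as an enthalpy, 81.3 as a free energy (harmonic, 1 atm), 81.5 as a free energy (low modes after Grimme, 1 M).

Step back and hold the two drawings next to each other. Both lines have the same bookkeeping: one bond forms, two bonds break, and one bond rises to a double bond. Both start from a neutral molecule with no ring and five carbons. Both split it into two molecules. Much else is different. The first reaction starts from a molecule with two oxygens and two functional groups, the second reaction from a molecule with one oxygen and one. In the first reaction all four named atoms are carbon; in the second reaction they are two carbons, an oxygen and a hydrogen. The first reaction ends with two molecules that carry no formal charges, and the second reaction ends with methane beside a fragment that carries a plus and a minus. In the first reaction the two broken bonds sit on different carbons and each is a carbon-carbon bond; in the second reaction they meet at one carbon, and one of them is a bond to hydrogen. At the saddle points the ring holds four atoms in the first reaction and three in the second reaction, with a changing bond outside it.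

Look once more at the two left-hand sides: each holds a single molecule. From 1 atm to 1 M neither free-energy barrier moves: in each reaction one species becomes one saddle point. What is left of the last step once the standard state is set aside, -0.2 in the first reaction and +0.2 kcal/mol in the second, is the low modes' treatment after Grimme.

Reading the two sets of labels side by side, one or more of the bonds that form or break in the second reaction end at a hydrogen atom, in the first reaction none does; both start from one molecule and end as more than one; the two are paired because their electronic barriers lie within 5.0 kcal/mol, their heavy atoms within three, they share no molecule and are not of one class. The first reaction's barrier is the higher in both: by 4.6 kcal/mol in electronic energy and by 7.6 kcal/mol in free energy (low modes after Grimme, 1 M), a gap wider by 3.0 kcal/mol. Zero-point energy gives +2.4, the step to enthalpy -0.5, the step to free energy +1.5 and the last step -0.4 kcal/mol to the first reaction's barrier less the second's: in sum +3.0 kcal/mol, from +4.6 kcal/mol in electronic energy to +7.6 kcal/mol in free energy (low modes after Grimme, 1 M); a plus raises the first reaction's barrier against the second's. The largest of the four parts is that of zero-point energy; among pairs of this kind (a hydrogen at the changing bonds in one reaction alone; both from one molecule to more than one) drawn as this one is, computed alike, in which one step leads at all, it is that step in 81 of every 100. With zero-point energy the second reaction's barrier changes by -5.2 and the first reaction's by -2.8 kcal/mol: the lower step, by 2.4 kcal/mol, is the second reaction's.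

In the ether of the second reaction, C2-H2 sits on C2, the carbon that stands between O6 and the methyl carbon C8. Counted in the calculation, the first reaction has ten modes above 2,500 cm-1 in the reactant and ten at the saddle point; the second has twelve and eleven; in both the first count equals the number of bonds to hydrogen atoms; in the second reaction one bond to hydrogen breaks, C2-H2, and one such mode is missing at the saddle point; in the first reaction none breaks and none is missing. Between the stretches of bonds to hydrogen and everything else, of the two zero-point steps the modes above 2,500 cm-1 give +0.9 in the first reaction and -3.8 kcal/mol in the second, 4.7 kcal/mol apart, the lower in the second reaction; all other modes together give -3.7 in the first and -1.4 kcal/mol in the second. For the hydroxyaldehyde and the ether on the board, as in 82 of 100 pairs of this kind, the reaction with a hydrogen among the atoms whose bonds form or break has the lower zero-point step; this share is counted over all pairs of the kind, and asks only which zero-point step is the lower. Stretches of bonds to hydrogen make up the modes above 2,500 cm-1; the second reaction's saddle point has one such stretch fewer than the reactant, that of the bond to hydrogen that breaks, and that stretch's zero-point energy comes off the barrier; of the 4.7 kcal/mol that the modes above 2,500 cm-1 put between the two zero-point steps, all other modes together take back 2.3 kcal/mol.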